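The ring of atoms in which the bonds change belongs to this reaction: `C[CH2:5]C.C[C:1](C)(C)[CH:8]=O>>C[CH:1](C)C.C[CH:5](C)[CH:8]=O`. The steps of one class all share one pattern of changing bonds between the same elements; in this step a carbon-carbon bond forms, a carbon-hydrogen bond forms, a carbon-carbon bond breaks and a carbon-hydrogen bond breaks; the members are steps that start from two molecules, taken from a public data set and computed anew. Of a structure only the changing bonds, and which of them have an atom in common, decide on membership; 10 non-hydrogen atoms is the largest member's size.

One partner is propane, `C[CH2:5]C`. Its central carbon, C5, bears two methyl groups and two hydrogens, and one of these hydrogens is H5. The other partner is an aldehyde, `C[C:1](C)(C)[CH:8]=O`. Its carbonyl carbon, C8, bears a doubly bonded oxygen, a hydrogen and C1, and C1 is a quaternary carbon with three methyl groups. At the saddle point the reacting atoms form a ring of four, running from C1 to H5, on to C5, on to C8 and back to C1. On the hydrogen, the C5-H5 bond breaks and the C1-H5 bond forms. On the carbonyl carbon, the C1-C8 bond breaks and the C8-C5 bond forms. The new C1-H5 bond belongs to the product `C[CH:1](C)C`, in which C1 now bears the former H5 and its three methyl groups. The new C8-C5 bond belongs to the aldehyde `C[CH:5](C)[CH:8]=O`, in which C5 now bears C8, two methyl groups and one hydrogen.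

In this class two molecules meet at the saddle point; level, geometries and harmonic frequencies: B3LYP-D3(BJ)/def2-SVP, gas phase; both barriers count from the separated molecules. To the electronic barrier is added the change in zero-point energy, the energy that a molecule's vibrations keep even at absolute zero. This step's barrier: 78.1 kcal/mol in electronic energy, 76.5 kcal/mol with zero-point energy; the correction is -1.6 kcal/mol. Over 85 counted steps of the class: a median correction of -1.5 kcal/mol, -2.5 kcal/mol to -0.6 kcal/mol for four in five; this step's correction lies inside that range. An estimate for a further step of the class: its electronic barrier with 1.5 kcal/mol taken off, give or take 1.0 kcal/mol; at least four counted steps in five bear that out. What the median correction gives here, 76.6 kcal/mol, misses the computed 76.5 kcal/mol by 0.1 kcal/mol: inside the margin.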